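Take this step: `O=[C:2]1[CH2:9][C@@:3](c2ccccn2)(C(F)(F)F)[O:6]1>>O=[C:2]=[CH2:9].FC(F)(F)[C:3](c1ccccn1)=[O:6]`. Which bonds have to be made and broken? Two bonds have to break: C9-C3 and O6-C2. And what is made? C9-C2 rises to a double bond, and C3-O6 rises to a double bond. Now look at what you start from. The molecule on the left holds a ring of four members, C2, C9, C3 and O6, with a second oxygen on C2, and with the pyridine ring and the trifluoromethyl group both on C3. On the right you have two separate molecules: `[CH2:9]=[C:2]=O`, made of C2 and C9 with that second oxygen, and `[O:6]=[C:3](c1ccccn1)C(F)(F)F`, made of C3 and O6, which carries both groups. The step drawn here, read from left to right, is a [2+2] cycloreversion of a beta-lactone to a ketene and a carbonyl compound.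

Where do the structures come from? The saddle point and the minima on both sides were optimised at B3LYP-D3(BJ)/def2-SVP in the gas phase. Every other level in this case is a single point on those structures. You now have two questions to keep in mind. How high is the barrier at each level? And what does each level make of the energy between the two sides?

For all that comes next, barriers are counted from the reactant at its lowest located minimum; unless something else is named they are given in electronic energy, in the gas phase, at B3LYP-D3(BJ)/def2-SVP. The optimisation level itself arrives at a barrier in electronic energy above the reactant at its lowest located minimum at B3LYP-D3(BJ)/def2-SVP in the gas phase that comes to 54.8 kcal/mol. The first single point brings a barrier in electronic energy above the reactant at its lowest located minimum at B3LYP/6-31G(d)//B3LYP-D3(BJ)/def2-SVP in the gas phase that comes to 55.0 kcal/mol. The second brings a barrier in electronic energy above the reactant at its lowest located minimum at M06-2X/def2-TZVP//B3LYP-D3(BJ)/def2-SVP in the gas phase that comes to 58.8 kcal/mol. The third brings a barrier in electronic energy above the reactant at its lowest located minimum at PBE0-D3(BJ)/def2-TZVP//B3LYP-D3(BJ)/def2-SVP in the gas phase that comes to 58.3 kcal/mol. The fourth brings a barrier in electronic energy above the reactant at its lowest located minimum at ωB97X-D/6-311+G(d,p)//B3LYP-D3(BJ)/def2-SVP in the gas phase that comes to 61.1 kcal/mol.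

What about the two sides themselves, with the saddle point left aside? Start again with the level of the optimisation, where you find a reaction energy in electronic energy between the separate, relaxed molecules of the two sides at B3LYP-D3(BJ)/def2-SVP in the gas phase that comes to 33.2 kcal/mol. The first single point brings a reaction energy in electronic energy between the separate, relaxed molecules of the two sides at B3LYP/6-31G(d)//B3LYP-D3(BJ)/def2-SVP in the gas phase that comes to 28.9 kcal/mol. The second brings a reaction energy in electronic energy between the separate, relaxed molecules of the two sides at M06-2X/def2-TZVP//B3LYP-D3(BJ)/def2-SVP in the gas phase that comes to 32.8 kcal/mol. The third brings a reaction energy in electronic energy between the separate, relaxed molecules of the two sides at PBE0-D3(BJ)/def2-TZVP//B3LYP-D3(BJ)/def2-SVP in the gas phase that comes to 36.5 kcal/mol. The fourth brings a reaction energy in electronic energy between the separate, relaxed molecules of the two sides at ωB97X-D/6-311+G(d,p)//B3LYP-D3(BJ)/def2-SVP in the gas phase that comes to 33.7 kcal/mol.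

Back to the barrier: how far does each single point stand from the optimisation level? Take them in the same order as before. For the first, set against B3LYP-D3(BJ)/def2-SVP, B3LYP/6-31G(d)//B3LYP-D3(BJ)/def2-SVP moves the barrier, counted from the reactant at its lowest located minimum, by 0.2 kcal/mol, which counts as about the same, both in electronic energy in the gas phase. For the second, set against B3LYP-D3(BJ)/def2-SVP, M06-2X/def2-TZVP//B3LYP-D3(BJ)/def2-SVP raises the barrier, counted from the reactant at its lowest located minimum, by 4.1 kcal/mol, both in electronic energy in the gas phase. For the third, set against B3LYP-D3(BJ)/def2-SVP, PBE0-D3(BJ)/def2-TZVP//B3LYP-D3(BJ)/def2-SVP raises the barrier, counted from the reactant at its lowest located minimum, by 3.5 kcal/mol, both in electronic energy in the gas phase. And for the fourth, set against B3LYP-D3(BJ)/def2-SVP, ωB97X-D/6-311+G(d,p)//B3LYP-D3(BJ)/def2-SVP raises the barrier, counted from the reactant at its lowest located minimum, by 6.3 kcal/mol, both in electronic energy in the gas phase.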